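How high is the barrier when this azide meets this alkyne, and how long are the two forming bonds at the saddle point?

Let us begin with the drawn structures, because everything else grows out of them: `[C:9](#[CH:6])CSC/C(=C1/NCCN1Cc1cnc(cc1)Cl)[N+]([O-])=O.c1(ccc(cc1)[N:1]=[N+:7]=[N-:3])OC>>COc1ccc(-[n:1]2[cH:6][c:9]([n:3][n:7]2)CSC/C(=C2/NCCN2Cc2ccc(Cl)nc2)[N+](=O)[O-])cc1`

Take the substrate. Its terminal triple bond joins C6, which carries a hydrogen, to C9. From C9 a chain runs through a methylene, a sulfur and a second methylene to a carbon that bears the nitro group. That carbon is double-bonded to a ring with two nitrogens, and one of those nitrogens carries a methylene linked to a chloropyridine ring. Now take the anisyl azide. N1 sits on the aryl ring, opposite the methoxy group, N7 is the central nitrogen and N3 is the terminal one. On the right of the arrow, two bonds have formed, C6-N1 and C9-N3, and N1, C6, C9, N3 and N7 make up the triazole ring of the product.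

The reaction is a cycloaddition of an azide to a terminal alkyne that gives the 1,4-triazole.

Before any calculation, let us hear a blind forecast. The forecaster saw the structures, the bonds that change, the method and the questions, but no number. The forecaster judged the alkyne to be essentially unactivated. It reasoned that the nitro-enamine unit lay too many atoms from the triple bond to polarise it through conjugation. The forecaster argued that the methoxy group would do little to a barrier dominated by the cost of bending both the azide and the alkyne. It expected a barrier typical of simple azide and alkyne pairs. The forecaster pictured the terminal nitrogen N3 bending easily and coming close to C9. It concluded that C9-N3 would be the shorter forming bond and that C6-N1 would be the longer one.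

Now we can turn to the calculation, and the zero is the separated molecules, with gas-phase electronic energy. Energies and structures were produced by OrbMol v2 (a neural network potential). The potential aims to copy ωB97M-V/def2-TZVPD. A small network trained on like steps at the potential's target DFT level corrected geometries and energies alike.

Your first question was the height. The calculation shows an activation barrier of 17.4 kcal/mol. The blind guess of 20.0 kcal/mol for the barrier lay 2.6 kcal/mol too high. The step as a whole comes with an energy change of -78.3 kcal/mol between the isolated, relaxed molecules of the two sides. A single initial conformer stands behind the barrier.

Next, look at the bonds themselves. The charges and the Wiberg bond orders were computed with GFN2-xTB. Among the bonds of the reactants, the saddle point shows C6-C9 with a bond order of 2.57 in the transition structure, N1-N7 with a bond order of 1.45 and N7-N3 with a bond order of 2.08. The new contacts appear there as C6-N1 with a bond order of 0.25 and C9-N3 with a bond order of 0.26.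

That brings us to your second question, the lengths. The finished ring has C6-N1 measuring 1.35 Å at the product end and a C9-N3 distance of 1.36 Å at the path's end. The optimised saddle point has C6-N1 at 2.12 Å. The forecast of 2.20 Å for C6-N1 ended up 0.08 Å too long. Its partner in the new ring shows C9-N3 of length 2.16 Å at the saddle. The guess of 2.10 Å for C9-N3 ended up 0.06 Å too short.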